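The frontier orbital energies of the two molecules in `Brc1ccc(C[C:3]#[CH:6])cc1.C[BH:1]C>>C[B:1](C)/[CH:6]=[CH:3]/Cc1ccc(Br)cc1` are the place to begin. Partner A is `[CH:6]#[C:3]Cc1ccc(Br)cc1`, which bears C3 and C6, and partner B is `C[BH:1]C`, which bears B1 and H1. Electrons can pass between these molecules in either of two directions, from the filled orbital of one to the empty orbital of the other. The calculation places the HOMO of partner A at -6.7 eV at B3LYP-D3(BJ)/def2-SVP and the LUMO of partner A at -0.7 eV at B3LYP-D3(BJ)/def2-SVP. Opposite these stand the HOMO of partner B at -8.3 eV at B3LYP-D3(BJ)/def2-SVP and the LUMO of partner B at -0.7 eV at B3LYP-D3(BJ)/def2-SVP. Which pairing of filled and empty orbital has the narrower gap? The gap from the HOMO of partner A to the LUMO of partner B at B3LYP-D3(BJ)/def2-SVP, 5.9 eV, is smaller than the gap from the HOMO of partner B to the LUMO of partner A at B3LYP-D3(BJ)/def2-SVP, 7.6 eV.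

What has to happen to the atoms? The step drawn here, read from left to right, is a hydroboration of an alkyne by a free monomeric borane, boron and hydrogen adding to one side over four centres. Reading the drawing, C6 carries its own hydrogen, while C3 carries the methylene group that leads to the bromophenyl ring. B1 carries two methyl groups besides H1. The new bonds are C6-B1 and C3-H1, and B1-H1 breaks. Two bonds therefore form and one breaks. Do the three change at one pace, and where on the path does the saddle point lie?

Start with the distances at the saddle point. The optimised structure has C6-B1 at 1.77 Å and C3-H1 at 1.87 Å and B1-H1 at 1.25 Å at the transition state. As a scale for the breaking bond, partner B has B1-H1 at 1.22 Å at the reactant end of the path. The new bonds in the product have C6-B1 at 1.56 Å at the product end of the path and C3-H1 at 1.10 Å.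

How far has each bond come in electronic terms? Here the bond orders are of Wiberg's kind, in the IAO basis and the charges are IAO charges, at B3LYP-D3(BJ)/def2-SVP. The saddle point has a C6-B1 bond order of 0.55 at the transition state, a C3-H1 bond order of 0.11 and a B1-H1 bond order of 0.77. C6-B1 has made 50% of its change in bond order, and C3-H1 has made 12% of its change in bond order. Along the path C6-B1 changes before C3-H1. For the breaking bond, B1-H1 has made 20% of its change in bond order at the transition state. The three forming and breaking bonds have made 27% of their change in bond order on average, and this is an early transition state. The path runs in one stage.

Which way has charge moved by this point? Partner A has given up 0.25 e of charge at the transition state, and partner B has taken up 0.25 e of charge at the transition state. On the boron atom, the calculation has a charge of 0.21 e on B1 at the reactant end of the path and then a charge of 0.03 e on B1 at the transition state.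

What does it cost to bend each partner into its shape at the saddle point? For all energies from here on, the level is ωB97M-V/def2-TZVP//B3LYP-D3(BJ)/def2-SVP in the gas phase, the energies are given in electronic energy and a barrier is counted from the complex of the two partners, unless something else is named. The electronic distortion energy of partner A at B3LYP-D3(BJ)/def2-SVP in the gas phase, 6.5 kcal/mol, is smaller than that of partner B, 19.6 kcal/mol. Opposite these costs the calculation has an electronic interaction energy of -26.8 kcal/mol between the two distorted partners at the transition state at B3LYP-D3(BJ)/def2-SVP in the gas phase.

How high is the pass itself? The calculation gives a 6.5 kcal/mol barrier above the complex of the two partners, in electronic energy at ωB97M-V/def2-TZVP//B3LYP-D3(BJ)/def2-SVP in the gas phase.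

And where does the step end? Once the product has formed, the calculation arrives at a reaction energy of -46.0 kcal/mol between the minima at the two ends of the path, in electronic energy at ωB97M-V/def2-TZVP//B3LYP-D3(BJ)/def2-SVP in the gas phase.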